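`C=[CH:7][N+:3](=C)/C(O)=[C-:4]/C`

The bond to be made is C4-C7 and the bond to be broken is C7-N3 in the reaction `C=[CH:7][N+:3](=C)/C(O)=[C-:4]/C>>C=[CH:7]/[C:4](C)=C(/O)[N:3]=C`. In this step, as in every member of its class, a carbon-carbon bond forms and a carbon-nitrogen bond breaks; the members are steps that start from one molecule, all from a public data set and recomputed here. In the steps of one class the same bonds change and the same ones share an atom; the members have at most 10 non-hydrogen atoms. The reactant `C=[CH:7][N+:3](=C)/C(O)=[C-:4]/C` is a single open-chain molecule with two formal charges, positive on N3 and negative on C4. N3 carries three carbon substituents: a vinyl group attached through C7, a methylene group joined by a double bond, and the carbon that bears the hydroxyl group. That hydroxyl-bearing carbon is joined to C4 by a double bond and is the one atom linking N3 and C4. C4 has a methyl group as its other substituent and carries the negative charge. C7 is a vinyl carbon: it holds one hydrogen and a double bond to a terminal methylene group. The vinyl group is the migrating unit, passing from N3 to C4 across the linking carbon. In the product `C=[CH:7]/[C:4](C)=C(/O)[N:3]=C`, C4 bears the vinyl group through the new C4-C7 bond, N3 is neutral with two carbon neighbours, one of them joined by a double bond, and both formal charges are gone. On geometries from B3LYP-D3(BJ)/def2-SVP throughout: electronic energies in the gas phase, with barriers from the minimum at the reactant end of the path. From B3LYP-D3(BJ)/def2-SVP to ωB97M-V/def2-TZVP this step's barrier goes from 14.8 kcal/mol to 14.5 kcal/mol: by -0.3 kcal/mol. For that change the class's median is +0.3 kcal/mol over 155 steps computed alike; eight of ten lie between -5.1 kcal/mol and +6.3 kcal/mol; this step lies inside that span. A small median move, +0.3 kcal/mol: the allowance is what to mind; for a next step of this class computed alike, add the class's median to its barrier at B3LYP-D3(BJ)/def2-SVP and allow 6.0 kcal/mol either way for the barrier at ωB97M-V/def2-TZVP: it held in eight of ten or more of these steps. With nothing added this step's barrier at B3LYP-D3(BJ)/def2-SVP lies 0.3 kcal/mol from the one at ωB97M-V/def2-TZVP; the class's median brings it to 15.1 kcal/mol, which is 0.6 kcal/mol off: within the allowance; for this one step adding the median widens the miss. This step belongs to the 155 steps counted.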